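Question: for the rearrangement `O=C(C(F)(F)F)/[CH:1]=[CH:5]\[O:7][CH2:8][CH:9]=[CH2:2]>>O=C(C(F)(F)F)[C@@H:1]([CH2:2][CH:9]=[CH2:8])[CH:5]=[O:7]`, say from the structures which bonds change, and then follow the computed path from the reactant end to the product end.

Start with what is drawn. In the reactant `O=C(C(F)(F)F)/[CH:1]=[CH:5]\[O:7][CH2:8][CH:9]=[CH2:2]`, C1 and C5 are joined by a double bond. C1 carries a ketone carbonyl group, and that carbonyl carbon bears a trifluoromethyl group. C5 is bonded to the ether oxygen O7. O7 is bonded to the methylene carbon C8, and C8 continues to C9, which is doubly bonded to the terminal methylene carbon C2. The product is `O=C(C(F)(F)F)[C@@H:1]([CH2:2][CH:9]=[CH2:8])[CH:5]=[O:7]`. Comparing the two drawings, C1-C2 forms and O7-C8 breaks. C5-O7 rises to a double bond, which makes C5 an aldehyde carbon. C8-C9 rises to a double bond as well. C1-C5 drops to a single bond, and C9-C2 drops to a single bond. The reacting atoms C1, C5, O7, C8, C9 and C2 form a ring of six atoms at the transition state, and the path treated here is the boat one, with the ketone carbonyl group s-cis to the C1-C5 double bond.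

What would one expect from these structures alone? The forecaster reasoned that a cyclic shift over six atoms of this kind would pass through a single transition state with no intermediate. The forecaster argued that the trifluoroacetyl group on C1 would stabilise negative charge building up on the oxygen side as the ether bond stretches. It reasoned that this should make the breaking bond the one to move ahead of the forming bond. For the height of the barrier, the forecaster thought that the same group and a stabilised dicarbonyl product should ease the reaction. The forecaster judged that the boat arrangement should cost extra against a chair, so that the two effects would partly cancel. The forecaster concluded that the transition state should lie about midway, since it pictured the breaking bond as advanced and the forming bond as engaged.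

Now the calculation. Two conventions come before any number: the level is B3LYP-D3(BJ)/def2-SVP in the gas phase and the energies are given in electronic energy, unless something else is named; a barrier is counted from the minimum at the reactant end of the path. In addition, bond orders are Wiberg bond orders in the IAO basis.

Look at the two sigma bonds near the start of the stretch: at 2% of the stretch of the path in which the bonds change the electronic energy at B3LYP-D3(BJ)/def2-SVP in the gas phase is 12.1 kcal/mol above the minimum at the reactant end of the path, with C1-C2 at 2.82 Å (bond order 0.03), O7-C8 at 1.55 Å (0.81). The next thing to look at is the same pair of bonds close to the product end, where at 96% of that stretch the energy is 7.3 kcal/mol, with C1-C2 at 1.69 Å (bond order 0.87), O7-C8 at 2.53 Å (0.02).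

Between these two points lies the top of the path. The calculation finds a barrier of 29.1 kcal/mol in electronic energy above the minimum at the reactant end of the path at B3LYP-D3(BJ)/def2-SVP in the gas phase. A single-point energy on the same geometries yields a barrier of 33.4 kcal/mol in electronic energy above the minimum at the reactant end of the path at ωB97M-V/def2-TZVP//B3LYP-D3(BJ)/def2-SVP in the gas phase. On the height, the blind forecast of 28.0 kcal/mol for the barrier in electronic energy above the minimum at the reactant end of the path at B3LYP-D3(BJ)/def2-SVP in the gas phase lies 1.1 kcal/mol under the calculated value and counts as a hit.

How many stages does the path have? The blind forecast that the path would run in one stage holds: the path has a single stage. As for the sequence of the two sigma bonds, the forecast that O7-C8 would change before C1-C2 along the path holds: along the path O7-C8 changes before C1-C2. Where does the top sit? The forecast that the transition state would be central holds: judged by how far the bond changes have come, the transition state is central.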